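`[c:7]1([CH3:6])nc[o:9][c:1]1-[c:4]1[c:2](cc(c[cH:8]1)NC(C(NC(C)(C)C)=O)=O)[O:3]C`

The molecule has a benzene ring and a five-membered oxazole ring, and the single bond C4-C1 joins them, with C4 in the benzene ring and C1 in the oxazole ring. `[c:7]1([CH3:6])nc[o:9][c:1]1-[c:4]1[c:2](cc(c[cH:8]1)NC(C(NC(C)(C)C)=O)=O)[O:3]C` Opposite C4 on the benzene ring sits a nitrogen that opens an oxalamide chain, and that chain ends in a tert-butyl group on its far nitrogen. Within the oxazole ring, C1 is bonded to both C7 and O9, and a nitrogen and a carbon complete the ring between those atoms. The moving part is the bond C4-C1: one ring turns against the other about it while every bond stays intact. The motion is a rotation about the bond between two aromatic rings, by way of the flat form. Of the four atoms beside the axis, C2 bears a methoxy group, C8 bears a hydrogen, C7 bears a methyl group and O9 is bare. In the flat form C2 lines up with O9, and C8 with C7.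

The forecaster reasoned that both rings wanted to share their pi systems, which favoured a flat arrangement, and that the wide splay of the outer bonds of a five-membered ring kept neighbours across C4-C1 farther apart than in a biphenyl. In the flat form being crossed, the forecaster saw O3 lying beside O9, where nothing bulky collided but negatively polarised oxygens carrying lone pairs faced each other and repelled. On the other side, the forecaster judged that the methyl group on C7 pressed mildly against H8 on C8, although the methyl group could rotate to present its softest face and the methoxy group stayed in the benzene plane, pointing away from the oxazole ring. Neither contact looked severe, yet together they seemed enough to push the rings out of plane into a shallow twisted minimum that kept most of the conjugation. The forecaster took the barrier to be the cost of those contacts minus the conjugation regained on flattening, and judged that this net figure had to be small. The opposite flat form, with methoxy against methyl, looked much worse to the forecaster, but it lay off the path under consideration.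

The origin of geometries and energies is a neural network potential, OrbMol v2. The calculation followed the turn about C4-C1 from start to end through one transition state. Geometry comes first, then energy, then the verdicts on the forecast. In the form it leaves the angle between the two ring planes is about 55°, at the transition state 0°, in the form it reaches about 55°. The torsion C2-C4-C1-C7 is 180° at the transition state. Where C2 passes O9, O3···O9 closes to 2.57 Å in the transition state. Where C8 passes C7, H8···H6 closes to 2.19 Å at the saddle point. The angle C2-C4-C1 is 122° in the form it leaves, 124° at the saddle point and 121° in the form it reaches. C4-C1 is 1.46 Å at all three points. Barriers count from the starting form, as gas-phase electronic energy, except where stated. The path crosses a saddle point 3.2 kcal/mol above the start in electronic energy. The barrier is that of one starting conformer. The same crossing carries a free energy barrier of 4.4 kcal/mol at 298 K (low modes after Grimme). The potential stands in for ωB97M-V/def2-TZVPD. The end lies at 0.0 kcal/mol in electronic energy against the start, which counts as level. The free energy of the step at 298 K comes to 0.0 kcal/mol. A second flat form, C2 beside C7, was left out. The forecast offered a barrier and a twist to test. On the barrier in electronic energy the forecaster gave 1.5 kcal/mol, which is 1.7 kcal/mol too low. On the twist at the start the forecaster named 38°, which is about 17° too narrow.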